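The forecaster could see the structures, the bonds that change, the level, the medium and the question, and it saw no number of the calculation. Here is the reaction as drawn: `N[C:1](=[NH:9])[NH2:6].C[C:5](C#N)=[CH2:4]>>[H]/[N:6]=[C:1](\N)[NH:9][C:5](C)(C#N)[CH3:4]`. Partner A is `[NH:9]=[C:1](N)[NH2:6]`, which bears C1, H6, N6 and N9, and partner B is `[CH2:4]=[C:5](C)C#N`, which bears C4 and C5.

What can you read off this? Two bonds form, C4-H6 and C5-N9, and N6-H6 breaks. C1-N6 rises to a double bond, C1-N9 drops to a single bond, and C5-C4 drops to a single bond as well. C5 carries the methyl and the cyano group, and C4 is the methylene end. The reacting atoms H6, N6, C1, N9, C5 and C4 form a ring of six atoms.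

What would you forecast from that? The forecaster reasoned that a cyclic transfer of this kind should be intrinsically costly. The forecaster judged that the cyano group and the guanidine nitrogen would help, and that the ring and the poor overlap of the attack would count against it. The forecaster concluded with a figure for the barrier by balancing that help against that cost. The forecaster reasoned that hydrogen transfer would run ahead of nitrogen-carbon bond formation, since the cyano group could take up negative charge gathering at C5. Even so, the hydrogen in flight should sit roughly midway between N6 and C4, and the N6-H6 bond should be appreciably stretched. The forecaster concluded that the transition state would be central.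

Now open the calculation. How high is the barrier? Energies are given in electronic energy at M06-2X/def2-TZVP//B3LYP-D3(BJ)/def2-SVP in the gas phase, unless something else is named, and a barrier is counted from the separated molecules. The first figure is a 48.6 kcal/mol barrier in electronic energy above the separated molecules at B3LYP-D3(BJ)/def2-SVP in the gas phase. The second figure is a 51.9 kcal/mol barrier in electronic energy above the separated molecules at M06-2X/def2-TZVP//B3LYP-D3(BJ)/def2-SVP in the gas phase. The blind forecast of 32.0 kcal/mol for the barrier in electronic energy above the separated molecules at M06-2X/def2-TZVP//B3LYP-D3(BJ)/def2-SVP in the gas phase lies 19.9 kcal/mol under the calculated value.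

What does each partner pay? The electronic distortion energy of partner B at B3LYP-D3(BJ)/def2-SVP in the gas phase, 81.9 kcal/mol, is larger than that of partner A, 9.3 kcal/mol. For the pair you get an electronic interaction energy of -42.7 kcal/mol between the two distorted partners at the transition state at B3LYP-D3(BJ)/def2-SVP in the gas phase. And the frontier orbitals? The gap from the HOMO of partner A to the LUMO of partner B at B3LYP-D3(BJ)/def2-SVP, 4.7 eV, is smaller than the gap from the HOMO of partner B to the LUMO of partner A at B3LYP-D3(BJ)/def2-SVP, 8.8 eV.

Turn now to the geometry, beginning with the bond that breaks. You find an N6-H6 distance of 1.02 Å at the reactant end of the path and an N6-H6 distance of 1.04 Å at the transition state. The forecast of 1.25 Å for N6-H6 is 0.21 Å longer than the calculated value.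

Next, the carbon that receives H6. Here you find a C4-H6 distance of 1.10 Å at the product end of the path and a C4-H6 distance of 2.23 Å at the transition state. The forecast of 1.45 Å for C4-H6 is 0.78 Å shorter than the calculated value.

And the other new bond, the one between nitrogen and carbon? The calculation has a C5-N9 distance of 1.46 Å at the product end of the path and a C5-N9 distance of 1.50 Å at the transition state.

So what does the whole structure look like? By bond order is meant the Wiberg bond order in the IAO basis, at B3LYP-D3(BJ)/def2-SVP. For the three bonds that form or break you read a C4-H6 bond order of 0.06 at the transition state, a C5-N9 bond order of 0.89 and an N6-H6 bond order of 0.81. Around the rest of the ring you read a C1-N6 bond order of 1.30, a C1-N9 bond order of 1.36 and a C5-C4 bond order of 1.14. How far has each of the three come? C5-N9 has covered 92% of the way to its product bond order, while C4-H6 has covered 7% of the way to its product bond order. N6-H6 has covered 6% of the way to its product bond order. The blind forecast that hydrogen transfer would run ahead of nitrogen-carbon bond formation does not hold: C5-N9 leads. The three forming and breaking bonds have made 35% of their change in bond order on average. The path runs in one stage. The blind forecast that the transition state would be central does not hold: the transition state is early.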